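Start with what the forecaster had on the page: the drawn structures, the two bonds that change, and the setting of the calculation. It had no energy and no length from that calculation. The reaction it looked at is this one: `CC[N:8](CCC[CH2:3][Br:2])[C@H](C#Cc1c(F)ccc2c1/C(=C/c1[nH]ccc1OC)C(=O)N2)CO>>CC[N+:8]1([C@H](C#Cc2c(F)ccc3c2/C(=C/c2[nH]ccc2OC)C(=O)N3)CO)CCC[CH2:3]1.[Br-:2]`

In kind, the step is a cyclisation in which an amine displaces bromide from its own chain.

Reading the drawing, N8 carries an ethyl group, a branched carbon with an alkyne and a hydroxymethyl group on it, and a four-carbon chain with Br2 at its far end on C3. N8-C3 forms and C3-Br2 breaks. The product has a five-membered ring around a positively charged nitrogen, and bromide stands apart as an anion.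

The forecaster reasoned that a neutral molecule turning into a cation and an anion would have to separate charge, and that this would make the step costly. It also expected bromide to leave easily, C3 to be open to attack and the tertiary amine to be a strong nucleophile. The forecaster thought that a five-membered ring could not reach a straight line of attack, and that the bending at C3 would cost some energy. It judged that the nearby hydroxyl group and the large conjugated framework could give some help with the charges. The forecaster inferred its barrier from other alkylations of amines by alkyl bromides, with the tether and the good nucleophile in mind. It reasoned that the transition state would lie late. The forecaster expected the carbon-bromine bond to be strongly stretched there and the forming bond to N8 to be fairly short, with the ring keeping it compact.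

Both geometries and energies come from the neural network potential OrbMol v2.

The zero is the path's first minimum, with gas-phase electronic energy, unless noted.

How high is the climb? The calculation arrives at a barrier that comes to 24.7 kcal/mol. The blind forecast of 23.0 kcal/mol for the barrier lies 1.7 kcal/mol under the calculated value. The overall balance of the step is a reaction energy that comes to -0.6 kcal/mol between the path's two minima, with the products still together as an ion pair. One starting conformer underlies the barrier.

Now the two bonds themselves. GFN2-xTB gave the Wiberg bond orders. The saddle point carries an N8-C3 bond order of 0.37 in the transition state, beside a C3-Br2 bond order of 0.51.

Take the bond to bromine. The reactant has C3-Br2 of length 1.96 Å at the path's start, and the optimised saddle point shows C3-Br2 at 2.54 Å in the transition state. The guess of 2.60 Å for C3-Br2 is 0.06 Å longer than the calculated value.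

For the bond that closes the ring, the product shows N8-C3 measuring 1.51 Å at the product end, and the saddle point shows N8-C3 at 2.02 Å in the transition structure. The guess of 2.05 Å for N8-C3 is 0.03 Å longer than the calculated value. The potential was fitted to ωB97M-V/def2-TZVPD.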